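`CC(=O)[C:2]#[N+:5][S-:4].C1CC[C:9](=[O:8])C1`

The bonds to make are C2-C9 and S4-O8, while C2-N5 drops to a double bond and C9-O8 drops to a single bond, as drawn in `CC(=O)[C:2]#[N+:5][S-:4].C1CC[C:9](=[O:8])C1>>CC(=O)[C:2]1=[N:5][S:4][O:8][C:9]12CCCC2`. The step drawn here, read from left to right, is a 1,3-dipolar cycloaddition of a nitrile sulfide to a carbonyl group. This way round is one of two ways in which these two partners could add; calculation alone does not settle which way such partners take in an experiment. The left partner, `CC(=O)[C:2]#[N+:5][S-:4]`, is a nitrile sulfide: a chain of C2, N5 and S4, with a triple bond between C2 and N5, a formal positive charge on N5 and a formal negative charge on the terminal atom S4. C2 carries an acetyl group. The right partner, `[O:8]=[C:9]1CCCC1`, is cyclopentanone: its carbonyl carbon C9 is a member of the five-membered carbon ring, with two ring methylene groups as neighbours, and O8 is the carbonyl oxygen, bonded to C9 alone. The carbon end of the chain meets the carbonyl carbon, and the sulfur end meets the carbonyl oxygen. New in `CC(=O)[C:2]1=[N:5][S:4][O:8][C:9]12CCCC2` is a five-membered ring of C2, N5, S4, O8 and C9, which carries no formal charges. C9 is now a spiro centre shared by both rings, bearing O8, C2 and the two methylene groups. S4 now bears N5 and O8. The two barriers are taken from the separated molecules; one level serves throughout, B3LYP-D3(BJ)/def2-SVP, for geometries and harmonic frequencies too; free energies are for ideal gases at 1 atm each, 298.15 K; in this class two molecules meet at the saddle point. Zero-point energy, thermal enthalpy and entropy all change on the way up; the first two changes, and minus the temperature times the third, make the electronic barrier a free energy of activation. In free energy the barrier of this step reads 31.4 kcal/mol, in electronic energy 16.8 kcal/mol: they differ by the correction, +14.6 kcal/mol. Taken alone the entropy term amounts to +14.0 kcal/mol; joining two freely moving molecules into one unit at the saddle point trades translation and rotation for vibration. 52 steps of the class are counted: their median correction is +13.8 kcal/mol, and four of five run from +12.3 kcal/mol to +15.1 kcal/mol; this step's correction lies inside that range. Expect a further step's barrier in free energy to be its electronic barrier plus 13.8 kcal/mol, with a margin of 1.5 kcal/mol, as in at least four of five counted steps of the class. For this step the sum is 30.6 kcal/mol, the computed barrier 31.4 kcal/mol: a gap of 0.8 kcal/mol, inside the margin.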